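In `C[S@@:4](=O)[O:2][CH2:3][C:9](OC(F)(F)F)=[CH2:5]>>C[S@:4](=O)([CH2:5][C:9](OC(F)(F)F)=[CH2:3])=[O:2]`, a methyl group and an oxo oxygen sit on the sulfur S4, and a trifluoromethoxy group sits on the alkene carbon C9, the neighbour of both C3 and C5. The step drawn here, read from left to right, is a [2,3] rearrangement of an allyl sulfinate to an allyl sulfone. On the left stands the sulfinate: O2 links S4 to the methylene carbon C3, C3 is bonded to C9, and C5 is the terminal methylene of the carbon-carbon double bond. The sulfur here is drawn as a stereocentre. On the right stands the sulfone, with two oxo oxygens on S4 and a carbon as its fourth partner, and with no stereocentre drawn at sulfur. That carbon is C5, and C5-S4 is the new bond. C3-O2 is gone, the one bond of the reactant that breaks. O2-S4 rises to a double bond. C5-C9 drops to a single bond, and C9-C3 rises to a double bond. C3 is the terminal methylene of the product's alkene, and C5 is a methylene between the sulfur and C9. Each reaction energy is taken between the reactant and the product, each at its lowest located minimum; all energies are electronic energies in the gas phase; the two levels differ in how the energy is computed, not in the structures: the geometries are those of B3LYP-D3(BJ)/def2-SVP. The reaction energy of this step is 4.0 kcal/mol at B3LYP-D3(BJ)/def2-SVP, -11.2 kcal/mol at ωB97M-V/def2-TZVP: a shift of -15.2 kcal/mol; the two levels give the reaction energy opposite signs. Within the class, over 97 counted steps, the shift has a median of -14.6 kcal/mol, eight of ten from -15.5 kcal/mol to -13.5 kcal/mol; this step, one of those counted, lies inside that span. With a further step of this class in hand, take 14.6 kcal/mol off the value at B3LYP-D3(BJ)/def2-SVP, and the result estimates that step's reaction energy at ωB97M-V/def2-TZVP; 1.1 kcal/mol is the margin, as far as that span reaches from the median; the margin tells how well the one level can stand in for the other in this class, not how accurate either is. On this step: 4.0 kcal/mol less 14.6 kcal/mol gives -10.6 kcal/mol, against -11.2 kcal/mol at ωB97M-V/def2-TZVP; the two values lie 0.6 kcal/mol apart, inside the margin.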